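Let us put the step on the board and read it slowly: `CO[C:11]1=[C:2](C)[C@H:10]2[C:4](C)=[CH:1][C@@H:5]1[O:3][C:7]2=O>>CO[c:11]1[cH:5][cH:1][c:4](C)[cH:10][c:2]1C.O=[C:7]=[O:3]`. In plain form the reactant is `COC1=C(C)[C@@H]2C(=O)O[C@H]1C=C2C`, and the two products are `COc1ccc(C)cc1C` and `O=C=O`.

We start at C10. It carries one hydrogen and has three carbon neighbours: C2, which bears a methyl group, C4, which bears another methyl group, and C7, the carbonyl carbon. Now C5. It also carries one hydrogen, and its other neighbours are C1, which bears a hydrogen, C11, which bears the methoxy group, and O3, the ring oxygen of the ester group. So the ester group spans C10 and C5 as a bridge of two atoms, C7 and O3, across a six-membered carbon ring. Read round, that ring runs C10, C2, C11, C5, C1, C4, and it is drawn with double bonds at C2-C11 and C4-C1.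

Two bonds break, C10-C7 and C5-O3. They start from the two carbons we have just read, and they end at C7 and O3, which are joined to each other. C7 leaves with both its oxygens as carbon dioxide, and the six ring carbons remain as the benzene ring of the other product. There C11 keeps its methoxy group, C2 and C4 keep their methyl groups, and C1, C5 and C10 each keep one hydrogen.

The step drawn here, read from left to right, is a retro-Diels-Alder loss of carbon dioxide from the bicyclic adduct of a 2-pyrone and an alkyne.

Two conventions go on the board now. The level is B3LYP-D3(BJ)/def2-SVP in the gas phase and the energies are given in electronic energy, unless something else is named; a barrier is counted from the minimum at the reactant end of the path. The bond orders are of Wiberg's kind, in the IAO basis and the charges are IAO charges.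

We keep our eyes on C10-C7 and C5-O3 along the path. At 1% of the stretch of the path in which the bonds change the electronic energy at B3LYP-D3(BJ)/def2-SVP in the gas phase is 5.0 kcal/mol above the minimum at the reactant end of the path, with C10-C7 at 1.55 Å (bond order 0.89), C5-O3 at 1.57 Å (0.82).

Where does the transition state lie? The transition state lies at 33% of the stretch of the path in which the bonds change. How high does it stand? The calculation gives a barrier of 14.4 kcal/mol above the minimum at the reactant end of the path, in electronic energy at B3LYP-D3(BJ)/def2-SVP in the gas phase. Beside it stands a barrier of 19.2 kcal/mol above the minimum at the reactant end of the path, in electronic energy at ωB97M-V/def2-TZVP//B3LYP-D3(BJ)/def2-SVP in the gas phase.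

How far have the bond changes come there? Judged by how far the bond changes have come at the transition state, 36% on average (under 40% early, over 60% late), the transition state is early; the per cent of the stretch says where it lies on the way, which is another measure.

Do C10-C7 and C5-O3 change together or one after the other? Along the path C5-O3 changes before C10-C7. Bond by bond, C5-O3 is half changed at 33% of the stretch of the path in which the bonds change, and C10-C7 is half changed at 53% of that stretch. The path has a single stage.

Now we return to C10 and C5, the two carbons from which C7 and O3 part. At 97% of the stretch of the path in which the bonds change the electronic energy at B3LYP-D3(BJ)/def2-SVP in the gas phase is 25.1 kcal/mol below the minimum at the reactant end of the path, with C10-C7 at 2.34 Å (bond order 0.09), C5-O3 at 2.42 Å (0.02). The path goes on beyond the point at 97% of that stretch: the energy there is still 27.6 kcal/mol above the minimum at the product end of the path. The step has a reaction energy between the minima at the two ends of the path, in electronic energy at B3LYP-D3(BJ)/def2-SVP in the gas phase that comes to -52.7 kcal/mol.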